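`O=c1o[cH:1][cH:2][c:8](-c2ccccc2)[cH:9]1.[CH:6]#[CH:5]>>O=C1O[C@@H:1]2[CH:2]=[C:8](c3ccccc3)[C@H:9]1[CH:6]=[CH:5]2`

`O=c1o[cH:1][cH:2][c:8](-c2ccccc2)[cH:9]1.CS[C:5]#[CH:6]>>CS[C:5]1=[CH:6][C@@H:9]2C(=O)O[C@H:1]1[CH:2]=[C:8]2c1ccccc1`

The pair shown is made of two reactions of a single class: from left to right as drawn, a Diels-Alder reaction of a 2-pyrone with an alkyne each time.

The single change between the two structures is the group on C5: a hydrogen atom in the hydrogen member, a methylthio group in the methylthio member. The left-hand side of each reaction holds two molecules: the pyrone, with a phenyl group on C8, and the alkyne, whose carbon atoms are C5 and C6. In the pyrone ring, C1 carries the ring oxygen and C9 is attached to the carbonyl carbon. The right-hand side of each reaction is one bicyclic molecule, in which the ester unit of the former pyrone bridges C1 and C9. It has two bonds that the left-hand side lacks: C9-C6 forms and C1-C5 forms. No bond is gone as drawn; the changes among the remaining bonds are changes of order. C2-C1 drops to a single bond, C9-C8 drops to a single bond, and C8-C2 rises to a double bond. C6-C5, triple on the left-hand side, is double on the right-hand side. The methylthio group is attached through its sulfur atom to C5 on both sides, so it stands on an atom whose bonds change: on the left-hand side C5 is an alkyne carbon, and on the right-hand side it is an alkene carbon that also carries the new bond to C1.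

Structures are not part of the comparison: reactants and products are those optimised at B3LYP-D3(BJ)/def2-SVP for both levels; right-hand side less left-hand side, taken between the separate, relaxed molecules of the two sides: that is either member's reaction energy; which member has the lower, that is the more negative, reaction energy is said only for differences above 1.0 kcal/mol; what is compared throughout is the electronic reaction energy in the gas phase.

For the reaction energy at B3LYP-D3(BJ)/def2-SVP the calculation returns -39.1 kcal/mol for the hydrogen member and -40.7 kcal/mol for the methylthio member: a difference of 1.6 kcal/mol, and the methylthio member lies lower.

At ωB97M-V/def2-TZVP the hydrogen member shows a reaction energy of -40.1 kcal/mol, the methylthio member one of -41.7 kcal/mol, so that the methylthio member lies 1.6 kcal/mol lower.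

The difference, the methylthio member's reaction energy less the hydrogen member's, is what a formal exchange would cost or give: the methylthio member's reaction forwards together with the hydrogen member's backwards.

The step from B3LYP-D3(BJ)/def2-SVP to ωB97M-V/def2-TZVP changes the reaction energy of the hydrogen member by -1.0 kcal/mol and that of the methylthio member by -1.0 kcal/mol; the difference is -1.6 kcal/mol both times: unchanged to the tenth.

Within the class (533 counted pairs from 315 reactions), the median shift of a reaction energy is 1.9 kcal/mol in size, the median change of a difference 0.4 kcal/mol; eight in ten differences change by 0.9 kcal/mol or less; of 414 pairs with a lower member at B3LYP-D3(BJ)/def2-SVP, that member is still the lower at ωB97M-V/def2-TZVP in 391, the other one in none, and the call is too close in 23; this pair is part of that count.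

For a pair of the class that was not counted, take the difference as it stands at B3LYP-D3(BJ)/def2-SVP and use that value at ωB97M-V/def2-TZVP: eight pairs out of ten stay within 0.9 kcal/mol; the lower member stays the lower in 391 of 414 pairs that can be ranked; the 0.4 kcal/mol of a difference compares with 1.9 kcal/mol for a reaction energy on its own: at least double; the counts compare one setting with the other and give no verdict on either level.

The rule holds exactly here: the difference is the same to the tenth at both settings; at B3LYP-D3(BJ)/def2-SVP as at ωB97M-V/def2-TZVP, the lower reaction energy belongs to the methylthio member.

How often such an estimate holds was counted on some computed cases of the class; for further cases it may hold less often.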